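What sits on the reacting atoms? The reaction as drawn is `Clc1ccc([CH:5]=[N+:6]=[N-:7])cc1.C[C:1]#[C:4]c1ccoc1>>C[C:1]1=[C:4](c2ccoc2)[C@H:5](c2ccc(Cl)cc2)[N:6]=[N:7]1`. The diazo carbon C5 carries one hydrogen and a chlorophenyl ring, and N6 and N7 stand next to it in a chain. On the alkyne, C1 bears a methyl group and C4 bears a furan ring.

As drawn, from left to right, this step is a 1,3-dipolar cycloaddition of a diazo compound to an alkyne.

Which bonds have to change? The new bonds are C5-C4 and N7-C1, and C5-N6 drops to a single bond. The drawn product holds a ring of five atoms, with a double bond between C1 and C4.

What might one expect from these structures alone? The forecaster reasoned that the chlorophenyl ring would spread the negative character of the dipole. It expected this to stabilize the diazo compound and to push the barrier up somewhat. The forecaster judged that neither partner was strongly activated by a withdrawing group. A moderate frontier-orbital gap and a barrier in the middle range should follow from that.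

For the energy released, the forecaster expected a strongly downhill step. Two new sigma bonds should replace one pi bond of the alkyne and the high-energy allenic character of the diazo group. The forecaster thought that the lost conjugation between the chlorophenyl ring and C5 would hold the release back somewhat.

How high is the climb, then? A figure means little until its terms are fixed. Here, energies are given in electronic energy at ωB97M-V/def2-TZVP//B3LYP-D3(BJ)/def2-SVP in the gas phase and a barrier is counted from the separated molecules, unless something else is named.

The calculation gives a barrier of 17.3 kcal/mol above the separated molecules, in electronic energy at ωB97M-V/def2-TZVP//B3LYP-D3(BJ)/def2-SVP in the gas phase.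

The blind forecast of 17.0 kcal/mol for the barrier in electronic energy above the separated molecules at ωB97M-V/def2-TZVP//B3LYP-D3(BJ)/def2-SVP in the gas phase came out 0.3 kcal/mol too low, which counts as a hit.

How much of that figure depends on the method, with the geometries left alone? The barrier in electronic energy above the separated molecules in the gas phase, always with the saddle point and the minima on both sides as optimised at B3LYP-D3(BJ)/def2-SVP, comes to 14.0 kcal/mol at B3LYP-D3(BJ)/def2-SVP, 17.2 kcal/mol at M06-2X/6-311+G(d,p), 20.4 kcal/mol at M06-2X/def2-TZVP, 15.7 kcal/mol at PBE0-D3(BJ)/def2-TZVP and 17.3 kcal/mol at ωB97M-V/def2-TZVP.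

And where does each method stand against the one that supplied the geometries? Take the comparisons singly. With B3LYP-D3(BJ)/def2-SVP as the reference, M06-2X/6-311+G(d,p)//B3LYP-D3(BJ)/def2-SVP gives a barrier, counted from the separated molecules, that is 3.2 kcal/mol higher, in electronic energy in the gas phase. Next, with B3LYP-D3(BJ)/def2-SVP as the reference, M06-2X/def2-TZVP//B3LYP-D3(BJ)/def2-SVP gives a barrier, counted from the separated molecules, that is 6.4 kcal/mol higher, in electronic energy in the gas phase. The last comparison is this: with B3LYP-D3(BJ)/def2-SVP as the reference, PBE0-D3(BJ)/def2-TZVP//B3LYP-D3(BJ)/def2-SVP gives a barrier, counted from the separated molecules, that is 1.7 kcal/mol higher, in electronic energy in the gas phase.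

Where does the step lead?

The path ends with a -46.8 kcal/mol reaction energy between the minima at the two ends of the path, in electronic energy at ωB97M-V/def2-TZVP//B3LYP-D3(BJ)/def2-SVP in the gas phase.

The same path shows a -40.8 kcal/mol reaction energy between the minima at the two ends of the path, in electronic energy at B3LYP-D3(BJ)/def2-SVP in the gas phase.

The separate molecules show a -53.8 kcal/mol reaction energy between the separate, relaxed molecules of the two sides, in electronic energy at ωB97M-V/def2-TZVP//B3LYP-D3(BJ)/def2-SVP in the gas phase.

The blind forecast of -42.0 kcal/mol for the reaction energy in electronic energy between the separate, relaxed molecules of the two sides at ωB97M-V/def2-TZVP//B3LYP-D3(BJ)/def2-SVP in the gas phase came out 11.8 kcal/mol too high.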